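`CCOC(=O)c1nc2sc([C:4](C)=[O:2])c(C)c2c(=O)o1.[RuH2:6]<-1<-2(<-[NH:5](CC[P]1(C(C)C)C(C)C)CC[P]2(C(C)C)C(C)C)<-[C-]#[O+]`

One of the hydrides stays on Ru6 throughout this step, and the fused ring system keeps its ethyl ester and its ring methyl group. The step is this: `CCOC(=O)c1nc2sc([C:4](C)=[O:2])c(C)c2c(=O)o1.[RuH2:6]<-1<-2(<-[NH:5](CC[P]1(C(C)C)C(C)C)CC[P]2(C(C)C)C(C)C)<-[C-]#[O+]>>CCOC(=O)c1nc2sc([C@@H:4](C)[O-:2])c(C)c2c(=O)o1.[RuH+:6]<-1<-2(<-[P](CC[NH:5]1CC[P]2(C(C)C)C(C)C)(C(C)C)C(C)C)<-[C-]#[O+]`. The step is the shift of a hydride from a pincer complex of ruthenium to a carbonyl group, as far as the ion pair. An arrow in the drawing is a bond whose two electrons come from the ligand. Structures and energies were taken from OrbMol v2 (a neural network potential). In the starting complex Ru6 carries carbon monoxide and an amine pincer with two diisopropylphosphino arms, and at the start the two drawn molecules lie together as a single complex. The acceptor is the ketone at C4, whose oxygen is O2 and which also carries a methyl group. By the drawing, C4-H6 forms while Ru6-H6 breaks. It is not drawn, but at the end H6 is still held by Ru6 as well. At the end H5 is still on N5 and holds O2, and the two ions lie together as a pair.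

The forecaster had the structures, the type of step, the method and a remark on the start, and no number. The forecaster began with the hydrides on the metal: it reasoned that, lying opposite each other, each weakened the other's bond strongly and left H6 very hydridic. It judged that carbon monoxide withdrew some density but that the electron-rich phosphine arms and the amine kept the metal a strong donor. It also rated the acceptor as good, with C4 made quite electrophilic by the electron-poor fused ring system and its ester, and it mistakenly took the charge developing on O2 to spread into the rings, though C4 becomes saturated and the rings can then help only inductively. It expected H5 to stay on N5 and bond increasingly to O2 as that charge built, a concerted, outer-sphere hold on the departing alkoxide, and on these grounds it predicted a low barrier. The forecaster granted that separating charge in the gas phase normally costs a lot, but reasoned that the ions stayed in contact and that the strong hydrogen bond, the heteroaromatic group and the residual hydride offset that cost. It counted the vacant site on the cationic fragment as a penalty and judged the step slightly uphill, with the saddle point only a little above the end. Since the step looked nearly thermoneutral with a small barrier, it placed the saddle point slightly early to central, with C4-H6 still long and Ru6-H6 stretched only modestly from its already long start.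

The energies come first. OrbMol v2 imitates ωB97M-V/def2-TZVPD, and a small network trained at this level on like steps corrected the electronic energies. Zero-point energy is left out of the electronic energies, while a hydrogen moves in this step. The zero is the first minimum, in gas-phase electronic energy. The step takes a climb of 6.9 kcal/mol to the saddle point. Only one starting arrangement and conformer of the partners was followed. The guess for the barrier, 7.0 kcal/mol, came out 0.1 kcal/mol too high. The second minimum sits 1.1 kcal/mol above the first, which leaves 5.8 kcal/mol for the reverse step. The guess for end minus start, 3.0 kcal/mol, turned out 1.9 kcal/mol too high.

The geometry follows. O2···H5 is 1.73 Å at the transition state, and N5-H5 comes to 1.04 Å at the saddle. The angle N5-H5-O2 measures 165° in the transition structure. At the transition state O2-C4 stands at 1.26 Å, and at the transition state Ru6-N5 measures 2.17 Å. The angle Ru6-H6-C4 measures 147° at the saddle point. No bond lengths are given for the start and the end, as too few were checked. C4-H6 comes to 1.64 Å in the transition state, and at the transition state Ru6-H6 stands at 1.79 Å. The forecast is now read against these lengths. On C4-H6 at the transition state the forecaster gave 1.65 Å, which is 0.01 Å too long, and for Ru6-H6 at the transition state the guess stood at 1.80 Å, 0.01 Å too long.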